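I read the drawing before anything else. The reactant is `O=C(C[CH:2]=[CH2:6])[CH:8]=[N+:3]=[N-:7]`. C8 is the diazo carbon. It carries one hydrogen, the ketone carbonyl carbon and N3. N3 is the middle nitrogen and holds the formal positive charge. N7 is the end nitrogen and holds the formal negative charge. On the other side of the carbonyl sits a methylene group, and that methylene is bonded to C2. C2 is the inner alkene carbon. C6 is the outer one, a plain methylene end with nothing else on it.

Now the product, `O=C1C[CH:2]2[N:7]=[N:3][CH:8]1[CH2:6]2`. Two bonds are new. C2-N7 forms. C8-C6 forms. C2-C6 drops to a single bond, and so does C8-N3. N3 and N7 are drawn as an azo double bond in the product. The five reacting atoms make one ring. The carbonyl carbon and the methylene tie C8 to C2, so the product is bicyclic.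

What would one expect from the drawing alone? The forecaster reasoned that C8 should be the nucleophilic end of the diazo group. It reasoned that C6 should be the open terminus of the alkene. The forecaster thought that this pairing would be the easier ring closure through the tether. C8-C6 was therefore expected to be the tighter and further developed contact, and C2-N7 was expected to be the longer one. For the height of the barrier, the forecaster argued that the acyl group should make the diazo group sluggish. It reasoned that the alkene would bring no help of its own. The forecaster judged that the tether would preorganise the two ends while demanding a bent bicyclic shape.

I go to the saddle point. The ring of five atoms shows C2-N7 at 2.09 Å and C8-C6 at 2.23 Å at the transition state. On the carbon-nitrogen contact: the forecast of 2.45 Å for C2-N7 came out 0.36 Å too long. On the carbon-carbon contact: the forecast of 2.20 Å for C8-C6 came out 0.03 Å too short, which counts as a hit.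

How far has each bond come? A word on terms: by bond order is meant the Wiberg bond order in the IAO basis, by charge the IAO charge, at B3LYP-D3(BJ)/def2-SVP on the data set's geometries. The calculation gives C2-N7 with a bond order of 0.43 at the transition state and C8-C6 with a bond order of 0.39. On the shares of change: C2-N7 has made 44% of its change in bond order, and C8-C6 has made 40% of its change in bond order. The blind forecast that C8-C6 would be further along than C2-N7 at the transition state stays open: the calculation does not settle it. The old bonds are part of the same picture, and the calculation gives C2-C6 with a bond order of 1.46 at the transition state, C8-N3 with a bond order of 1.24 and N3-N7 with a bond order of 2.14. Where does the saddle point stand between the two sides? The calculation says that the transition state is central.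

Now I need energies, and a convention for them: what follows is electronic energy at B3LYP-D3/TZVP in the gas phase wherever nothing else is named, with each barrier counted from the reactant as the data set optimised it on its own. The energies are the RGD1 data set's own, at B3LYP-D3/TZVP; the set assigned the saddle point to this reaction with a trained classifier and reports no path followed from it at a DFT level; bond orders and charges are ours, at B3LYP-D3(BJ)/def2-SVP on the data set's geometries. How high is the climb? The calculation gives a barrier of 46.3 kcal/mol in electronic energy at B3LYP-D3/TZVP in the gas phase (above the reactant as the data set optimised it on its own). On that number: the blind forecast of 23.0 kcal/mol for the barrier in electronic energy at B3LYP-D3/TZVP in the gas phase (above the reactant as the data set optimised it on its own) came out 23.3 kcal/mol too low. How do the two sides compare? The calculation gives a reaction energy of -0.8 kcal/mol in electronic energy at B3LYP-D3/TZVP in the gas phase (between the molecules of the two sides, each as the data set optimised it on its own). For the way back the calculation gives a 47.1 kcal/mol reverse barrier in electronic energy at B3LYP-D3/TZVP in the gas phase (above the product as the data set optimised it on its own).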